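The reactant end of the path holds two molecules, the carbonyl oxide `CC(C)=[O+][O-]` and the thiol `CC(=O)C(C)(C)S`. With the reacting atoms labelled, the reaction as drawn is `C[C:5](C)=[O+:7][O-:3].CC(=O)C(C)(C)[SH:8]>>CC(=O)C(C)(C)[S:8][C:5](C)(C)[O:7][OH:3]`.

As drawn, from left to right, this step is an addition of the S-H bond of a single thiol molecule across a carbonyl oxide, computed in the gas phase.

On the left, C5 carries two methyl groups and is doubly bonded to O7. O7 bears a formal positive charge and is joined to O3, which bears a formal negative charge. In the thiol, S8 carries H8 and is bonded to a carbon with two methyl groups and an acetyl group. Two bonds form, C5-S8 and O3-H8, and one breaks, S8-H8. H8 thus moves from S8 to O3, while C5-O7 drops to a single bond. On the right of the arrow, C5 has four single bonds: two to methyl groups, one to S8 and one to O7. O7 and O3 stay bonded to each other, the formal charges are gone, and the acetyl group takes no part in the drawn changes.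

Energies are given in electronic energy at B3LYP-D3(BJ)/def2-SVP in the gas phase and a barrier is counted from the complex of the two partners, unless something else is named. Likewise, bond orders are Wiberg bond orders in the IAO basis and charges are IAO charges. The atoms to watch along the path are C5, S8, O3 and H8. At 1% of the stretch of the path in which the bonds change, the electronic energy at B3LYP-D3(BJ)/def2-SVP in the gas phase is 2.1 kcal/mol above the complex of the two partners, with C5-S8 at 2.92 Å (bond order 0.07), O3-H8 at 1.83 Å (0.10), S8-H8 at 1.39 Å (0.87).

Where does the transition state lie? The transition state comes at 28% of the stretch of the path in which the bonds change. The calculation gives this saddle point a 4.2 kcal/mol barrier at B3LYP-D3(BJ)/def2-SVP in the gas phase, in electronic energy, above the complex of the two partners. Beside it stands a 6.7 kcal/mol barrier at ωB97M-V/def2-TZVP//B3LYP-D3(BJ)/def2-SVP in the gas phase, in electronic energy, above the complex of the two partners.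

How far have the three bonds come at that saddle point, judged by their bond orders? The three forming and breaking bonds have made 28% of their change in bond order at the transition state, on average: by that measure (under 40% early, over 60% late) it is early; where it lies on the way, in per cent of the stretch, is another measure.

Do O3-H8 and S8-H8 change together or one after the other? Along the path O3-H8 and S8-H8 change together.

And by which point has the new bond between C5 and S8 made half of its change? C5-S8 has made half of its change by 39% of the stretch of the path in which the bonds change.

Now return to H8, with O3 and S8 on either side of it, and to C5. At 48% of the stretch of the path in which the bonds change, the electronic energy at B3LYP-D3(BJ)/def2-SVP in the gas phase is 4.0 kcal/mol below the complex of the two partners, with C5-S8 at 2.52 Å (bond order 0.55), O3-H8 at 1.03 Å (0.67), S8-H8 at 1.95 Å (0.23). The path goes on beyond the point at 48% of that stretch: the energy there is still 20.5 kcal/mol above the minimum at the product end of the path. The calculation finds a reaction energy of -24.5 kcal/mol at B3LYP-D3(BJ)/def2-SVP in the gas phase, in electronic energy, between the minima at the two ends of the path.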